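A: Start with the bonds. In `C[C@@:4](c1cccnc1)([CH2:1][CH:6]=[CH2:9])[CH:2]=[CH2:8]` the bond C9-C8 forms between the two terminal methylene carbons, and C1-C4 breaks at the quaternary carbon that carries the methyl group and the pyridyl ring.
B: And the bonds in between?
A: C6-C1 rises to a double bond and C4-C2 rises to a double bond. C9-C6 drops to a single bond, and C2-C8 drops to a single bond. The result is `C/[C:4](c1cccnc1)=[CH:2]/[CH2:8][CH2:9][CH:6]=[CH2:1]`.
B: So C1, C6, C9, C8, C2 and C4 are all involved. What shape do they take at the saddle point?
A: The reacting atoms form a ring of six atoms, in a boat.
B: Then how high is the barrier, and which of its possible values do we quote?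
A: A convention comes before any value: barriers are counted from the reactant at its lowest located minimum; unless something else is named they are given in electronic energy, in the gas phase, at ωB97M-V/def2-TZVP//B3LYP-D3(BJ)/def2-SVP.
B: Good. The bare value, then?
A: For this saddle point the calculation finds a barrier of 46.8 kcal/mol in electronic energy above the reactant at its lowest located minimum at ωB97M-V/def2-TZVP//B3LYP-D3(BJ)/def2-SVP in the gas phase.
B: What does zero-point energy do to it?
A: With that correction included we have a barrier of 45.3 kcal/mol in electronic energy with zero-point energy above the reactant at its lowest located minimum at ωB97M-V/def2-TZVP//B3LYP-D3(BJ)/def2-SVP in the gas phase.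
B: And the thermal terms?
A: The next kind of energy gives a barrier of 45.0 kcal/mol in enthalpy above the reactant at its lowest located minimum at ωB97M-V/def2-TZVP//B3LYP-D3(BJ)/def2-SVP in the gas phase.
B: I usually quote free energies.
A: The harmonic treatment yields a barrier of 46.2 kcal/mol in free energy (harmonic, 1 atm) above the reactant at its lowest located minimum at ωB97M-V/def2-TZVP//B3LYP-D3(BJ)/def2-SVP in the gas phase. On the geometry level alone, going from electronic energy to free energy (harmonic, 1 atm) at B3LYP-D3(BJ)/def2-SVP in the gas phase moves the barrier, counted from the reactant at its lowest located minimum, by 0.5 kcal/mol, which counts as about the same.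
B: This chain has soft vibrations. Does their treatment matter?
A: Handled the other way, the result is a barrier of 45.8 kcal/mol in free energy (low modes after Grimme, 1 atm) above the reactant at its lowest located minimum at ωB97M-V/def2-TZVP//B3LYP-D3(BJ)/def2-SVP in the gas phase.
B: All of these count from the lowest minimum of the reactant. Is that where the path itself ends?
A: The path ends in a minimum of its own, and from there the computed value is a barrier of 44.7 kcal/mol in electronic energy above the minimum at the reactant end of the path at ωB97M-V/def2-TZVP//B3LYP-D3(BJ)/def2-SVP in the gas phase.
B: One item remains, the standard state.
A: For a dissolved species the standard state of a free energy is a fixed reference concentration of one mole per litre, in place of the reference pressure used for a gas.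
B: What does the harmonic free energy become with that reference?
A: The computed answer is a barrier of 46.2 kcal/mol in free energy (harmonic, 1 M) above the reactant at its lowest located minimum at ωB97M-V/def2-TZVP//B3LYP-D3(BJ)/def2-SVP in the gas phase.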